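Question: what happens along the step `CC1(C#N)C[C:2](=[O+:8][O-:1])C1>>CC1(C#N)C[C:2]2(C1)[O:8][O:1]2`, bond by bond and then in energy?

Answer: C2-O1 is the new bond, and it closes a ring. C2-O8 is drawn double in the reactant and single in the product, so C2-O8 drops to a single bond. No drawn bond breaks.

As drawn, from left to right, this step is a closure of a carbonyl oxide to a dioxirane.

The reactant holds a four-membered carbon ring. C2 is a member of that ring, with a methylene group on either side, and outside the ring it carries O8, which in turn carries O1. The ring carbon across from C2 bears a methyl group and a cyano group, so neither group sits on a reacting atom. The drawing puts a positive formal charge on O8 and a negative one on O1. The product carries no formal charges and holds a new three-membered ring of one carbon and two oxygens, which shares its carbon with the four-membered ring.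

Three questions are open. How far has the new bond come at the transition state, and how much double-bond character does C2-O8 still have there? What happens to the charge on the two atoms that are closing on each other? And how high is the barrier?

In what comes next, by bond order is meant the Wiberg bond order in the IAO basis, by charge the IAO charge, at B3LYP-D3(BJ)/def2-SVP.

The optimised saddle point has C2-O1 at 1.97 Å at the transition state, to be set against C2-O1 at 1.38 Å at the product end of the path. The two bonds at this point stand as follows: C2-O1 with a bond order of 0.38 at the transition state, and C2-O8 with a bond order of 1.39. C2-O1 has covered 11% of the way to its product bond order. On the position along the path, the transition state is early. As for its course, the path has a single stage.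

The closing atoms come next. The oxygen end carries -0.44 e on O1 at the reactant end of the path, and then -0.42 e on O1 at the transition state. The carbon end carries 0.30 e on C2 at the reactant end of the path, and then 0.43 e on C2 at the transition state.

That leaves the energies. For these, the setting, unless another is named: electronic energy with zero-point energy, ωB97X-D/def2-SVP//B3LYP-D3(BJ)/def2-SVP, the gas phase, with a barrier measured from the reactant at its lowest located minimum.

The calculation gives a 19.5 kcal/mol barrier above the reactant at its lowest located minimum, in electronic energy with zero-point energy at ωB97X-D/def2-SVP//B3LYP-D3(BJ)/def2-SVP in the gas phase.

The step ends with a reaction energy of -26.3 kcal/mol between the reactant and the product, each at its lowest located minimum, in electronic energy with zero-point energy at ωB97X-D/def2-SVP//B3LYP-D3(BJ)/def2-SVP in the gas phase.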